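Question: for the cycloaddition `F/[CH:4]=[CH:8]/[CH:9]=[CH2:3].O=C1C=CC(=O)[CH:5]=[C:7]1Cl>>O=C1C=CC(=O)[C@H:5]2[C@H:4](F)[CH:8]=[CH:9][CH2:3][C@@:7]12Cl`, how high is the barrier, and how does that number differ among the levels applied to the same structures?

Answer. Start from the drawn structures. The diene `[CH2:3]=[CH:9]/[CH:8]=[CH:4]/F` is a chain of four carbons, C4, C8, C9 and C3. C4 bears the fluorine and one hydrogen, while C3 is an unsubstituted methylene end. The second molecule, `O=C1C=CC(=O)[C:7](Cl)=[CH:5]1`, is a six-membered ring with two carbonyl groups. Its reacting double bond is C7-C5. C7 bears the chlorine and sits next to one carbonyl carbon; C5 bears a hydrogen and sits next to the other carbonyl carbon. The second ring double bond carries no label and is unchanged in the product `O=C1C=CC(=O)[C@]2(Cl)CC=C[C@@H](F)[C@H]12`.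

Two bonds form. C3-C7 is a new bond between the methylene end and the chlorine-bearing carbon. C4-C5 is a new bond between the fluorine-bearing carbon and the hydrogen-bearing ring carbon. Within the diene, C3-C9 drops to a single bond, C8-C4 drops to a single bond, and C9-C8 rises to a double bond. In the quinone ring, C7-C5 drops to a single bond. At the saddle point the reacting atoms form a ring of six atoms, and the arrangement is exo.

What does it cost to reach this saddle point from the two molecules? A convention comes in here: unless something else is named, an energy here is an electronic energy at B3LYP-D3(BJ)/def2-SVP in the gas phase, and a barrier is counted from the separated molecules. The saddle point and the minima on both sides were optimised at B3LYP-D3(BJ)/def2-SVP, and every other level is a single point on those structures. In summary, keeping the structures of the saddle point and of the minima on both sides as B3LYP-D3(BJ)/def2-SVP gave them, the barrier in electronic energy above the separated molecules in the gas phase is 12.1 kcal/mol at B3LYP-D3(BJ)/def2-SVP, 23.9 kcal/mol at B3LYP/6-31G(d), 15.2 kcal/mol at M06-2X/6-311+G(d,p) and 16.6 kcal/mol at ωB97X-D/def2-SVP.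

How does each of the other levels stand against the geometry's own? Taking the levels by name, going from B3LYP-D3(BJ)/def2-SVP to B3LYP/6-31G(d)//B3LYP-D3(BJ)/def2-SVP, in electronic energy in the gas phase, raises the barrier, counted from the separated molecules, by 11.8 kcal/mol. Next, going from B3LYP-D3(BJ)/def2-SVP to M06-2X/6-311+G(d,p)//B3LYP-D3(BJ)/def2-SVP, in electronic energy in the gas phase, raises the barrier, counted from the separated molecules, by 3.1 kcal/mol. Then, going from B3LYP-D3(BJ)/def2-SVP to ωB97X-D/def2-SVP//B3LYP-D3(BJ)/def2-SVP, in electronic energy in the gas phase, raises the barrier, counted from the separated molecules, by 4.5 kcal/mol.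

What is released once both bonds are closed? The optimised structures yield a reaction energy of -42.0 kcal/mol in electronic energy between the separate, relaxed molecules of the two sides at B3LYP-D3(BJ)/def2-SVP in the gas phase. The single points come out as a reaction energy of -29.8 kcal/mol in electronic energy between the separate, relaxed molecules of the two sides at B3LYP/6-31G(d)//B3LYP-D3(BJ)/def2-SVP in the gas phase. Then comes a reaction energy of -45.1 kcal/mol in electronic energy between the separate, relaxed molecules of the two sides at M06-2X/6-311+G(d,p)//B3LYP-D3(BJ)/def2-SVP in the gas phase. The remaining single point has a reaction energy of -49.5 kcal/mol in electronic energy between the separate, relaxed molecules of the two sides at ωB97X-D/def2-SVP//B3LYP-D3(BJ)/def2-SVP in the gas phase.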